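The forecaster saw the structures, the bonds that change, the level and the medium, and no number of the calculation. It had no barrier, length, bond order or charge to go on. The reaction as drawn is `CO/[CH:1]=[CH:4]/[CH:7]=[CH2:6].CN(C)C(=O)[C:3]#[CH:8]>>CO[C@H:1]1[CH:4]=[CH:7][CH2:6][C:3](C(=O)N(C)C)=[CH:8]1`. The step drawn here, read from left to right, is a Diels-Alder reaction with an alkyne as the dienophile. Turning an acyl group about its bond to the alkyne carbon can give more than one saddle point, and only one of them is given here, so its barrier is not shown to be the lowest; a check of eight reactions of amide, aldehyde, trifluoromethyl ketone and diester alkynes (b3lyp-d3bj with def2-svp, up to five starts each) found two to four, the two lowest about the same in height on six, close on two. In this step, partner A is `[CH2:6]=[CH:7]/[CH:4]=[CH:1]/OC`, which bears C1, C4, C6 and C7, and partner B is `[CH:8]#[C:3]C(=O)N(C)C`, which bears C3 and C8.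

Partner A is an open chain of four carbons, running C1, C4, C7, C6. Its bonds C4-C1 and C6-C7 are drawn double, and C7-C4 is drawn single. The methoxy group stands on C1, and C6 is a methylene end. In partner B, C3 and C8 share the triple bond, the dimethylamide group stands on C3, and C8 carries a hydrogen. Two bonds form, C6-C3 and C1-C8, and a ring of six atoms closes. C7-C4 rises to a double bond, while C6-C7 and C4-C1 drop to single bonds. C3-C8 stays in the ring as a double bond. The methoxy group remains on C1, now a ring carbon joined to C4 and C8.

The forecaster reasoned that the methoxy group would raise the filled frontier orbital of partner A and that the amide group would lower the empty orbital of partner B. It mistook C1 for the most nucleophilic end of the chain, which in this diene is C6, the end far from the methoxy group, and it reasoned that C8 would be the most electrophilic carbon of the triple bond. On that reasoning the forecaster expected C1-C8 to be the shorter forming bond at the transition state; it expected C6-C3 to stay long between what it took for the less polarized ends. The forecaster reasoned that an alkyne should react somewhat less readily than an alkene and that an amide should be a weaker acceptor than an ester or a nitrile. It reasoned that the methoxy group and the polar matching that it had assumed between C1 and C8 should bring the barrier down from an unactivated case. The forecaster pictured a reactant-like transition state with both forming bonds still distant from their final lengths, and it concluded that the transition state would be early.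

The geometry of the saddle point comes next. There the reacting atoms form a ring of six atoms, and the path runs in one stage. Along the path C1-C8 and C6-C3 change together. The optimised structure has a C1-C8 distance of 2.20 Å at the transition state. The forecast of 2.15 Å for C1-C8 was 0.05 Å too short, which counts as a hit. The other forming bond stands in the same structure with a C6-C3 distance of 2.27 Å. The forecast of 2.55 Å for C6-C3 was 0.28 Å too long. The closed ring has a C1-C8 distance of 1.51 Å at the product end of the path and a C6-C3 distance of 1.50 Å.

The bond orders are of Wiberg's kind, in the IAO basis and the charges are IAO charges, at B3LYP-D3(BJ)/def2-SVP. Within partner A the calculation shows a C7-C4 bond order of 1.36 at the transition state, a C6-C7 bond order of 1.55 and a C4-C1 bond order of 1.43. The triple bond of partner B appears with a C3-C8 bond order of 2.46. How far have the forming bonds come? The bond order of C6-C3 at the transition state, 0.29, and that of C1-C8, 0.32, are about the same. C6-C3 stands at 29% of its change in bond order at the transition state, and C1-C8 stands at 32% of its change in bond order. The two forming bonds have made 30% of their change in bond order on average. On the look of the saddle point, the blind forecast that the transition state would be early holds: this is an early transition state.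

The frontier orbitals and the charges are the next question. The gap from the HOMO of partner B to the LUMO of partner A at B3LYP-D3(BJ)/def2-SVP, 6.3 eV, is larger than the gap from the HOMO of partner A to the LUMO of partner B at B3LYP-D3(BJ)/def2-SVP, 4.9 eV. Partner A has given up 0.12 e of charge at the transition state, and partner B has taken up 0.12 e of charge at the transition state.

The energies of the step remain. The setting, unless another is named: electronic energy, ωB97M-V/def2-TZVP//B3LYP-D3(BJ)/def2-SVP, the gas phase, with a barrier measured from the separated molecules. The electronic distortion energy of partner B at B3LYP-D3(BJ)/def2-SVP in the gas phase, 11.2 kcal/mol, is smaller than that of partner A, 16.8 kcal/mol. The two partners then meet with an electronic interaction energy of -14.2 kcal/mol between the two distorted partners at the transition state at B3LYP-D3(BJ)/def2-SVP in the gas phase. The whole step carries a reaction energy of -60.0 kcal/mol between the separate, relaxed molecules of the two sides, in electronic energy at ωB97M-V/def2-TZVP//B3LYP-D3(BJ)/def2-SVP in the gas phase. One figure for the climb is a barrier of 13.9 kcal/mol above the separated molecules, in electronic energy at B3LYP-D3(BJ)/def2-SVP in the gas phase. The climb in the setting of this text comes out as a barrier of 19.3 kcal/mol above the separated molecules, in electronic energy at ωB97M-V/def2-TZVP//B3LYP-D3(BJ)/def2-SVP in the gas phase. The blind forecast of 18.0 kcal/mol for the barrier in electronic energy above the separated molecules at ωB97M-V/def2-TZVP//B3LYP-D3(BJ)/def2-SVP in the gas phase was 1.3 kcal/mol too low, which counts as a hit.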